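`C[C:3](=[S:1])[O:7][c:9]1cccc(-c2ccc(C#N)cc2)c1`

Two bonds concern us, C9-S1 and C9-O7, and we read them off the step as drawn: `C[C:3](=[S:1])[O:7][c:9]1cccc(-c2ccc(C#N)cc2)c1>>C[C:3]([S:1][c:9]1cccc(-c2ccc(C#N)cc2)c1)=[O:7]`. C9-S1 forms and C9-O7 breaks. The ring carbon C9 trades O7 for S1, while C3, with its methyl group, stays bonded to both O7 and S1 on either side of the arrow. O7-C3 rises to a double bond and C3-S1 drops to a single bond. The ring that holds C9 carries a second benzene ring with a cyano group, and we draw that part alike on both sides.

As drawn, from left to right, this step is a 1,3 shift of an aryl group from oxygen to sulfur in O-aryl thiono compounds.

Between these two structures lies a saddle point, and one saddle point can be quoted as several numbers. Which number do we write down as the barrier? How far does it move if we keep the geometries and change the level of theory? How far does it move when we change the medium? And where does the step end, measured from where it began?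

We need an agreed way of counting before any energy goes on the board: unless something else is named, barriers are counted from the reactant at its lowest located minimum and given in electronic energy, in the gas phase, at ωB97M-V/def2-TZVP//B3LYP-D3(BJ)/def2-SVP. With that agreed, the calculation assigns this step a 43.4 kcal/mol barrier above the reactant at its lowest located minimum, in electronic energy at ωB97M-V/def2-TZVP//B3LYP-D3(BJ)/def2-SVP in the gas phase.

Now we leave the geometries as they are and change the level of theory. With the saddle point and the minima on both sides kept as optimised at B3LYP-D3(BJ)/def2-SVP, the barrier in electronic energy above the reactant at its lowest located minimum in the gas phase comes to 41.7 kcal/mol at B3LYP-D3(BJ)/def2-SVP, 46.2 kcal/mol at M06-2X/def2-TZVP, 43.4 kcal/mol at ωB97X-D/6-311+G(d,p) and 43.4 kcal/mol at ωB97M-V/def2-TZVP. Let us draw arrows on the board from the geometry's own level. For the first arrow, going from B3LYP-D3(BJ)/def2-SVP to M06-2X/def2-TZVP//B3LYP-D3(BJ)/def2-SVP, in electronic energy in the gas phase, raises the barrier, counted from the reactant at its lowest located minimum, by 4.5 kcal/mol. For the second arrow, going from B3LYP-D3(BJ)/def2-SVP to ωB97X-D/6-311+G(d,p)//B3LYP-D3(BJ)/def2-SVP, in electronic energy in the gas phase, raises the barrier, counted from the reactant at its lowest located minimum, by 1.7 kcal/mol.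

Four further arrows go on the board. Going from the gas phase to a conductor-like polarizable continuum model of acetonitrile at B3LYP-D3(BJ)/def2-SVP, in electronic energy, moves the barrier, counted from the reactant at its lowest located minimum, by 0.2 kcal/mol: the two values count as about the same. With the second model of that solvent, going from the gas phase to the SMD (solvation model based on density) continuum model of acetonitrile at B3LYP-D3(BJ)/def2-SVP, in electronic energy, moves the barrier, counted from the reactant at its lowest located minimum, by 0.3 kcal/mol: the two values count as about the same. Going from the gas phase to a conductor-like polarizable continuum model of toluene at B3LYP-D3(BJ)/def2-SVP, in electronic energy, moves the barrier, counted from the reactant at its lowest located minimum, by 0.2 kcal/mol: the two values count as about the same. With its second model, going from the gas phase to the SMD (solvation model based on density) continuum model of toluene at B3LYP-D3(BJ)/def2-SVP, in electronic energy, moves the barrier, counted from the reactant at its lowest located minimum, by 0.1 kcal/mol: the two values count as about the same.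

That leaves the question of where the step leads. The path ends at a reaction energy of -11.8 kcal/mol between the minima at the two ends of the path, in electronic energy at B3LYP-D3(BJ)/def2-SVP in the gas phase. The calculation gives a reaction energy of -12.5 kcal/mol between the minima at the two ends of the path, in electronic energy at ωB97M-V/def2-TZVP//B3LYP-D3(BJ)/def2-SVP in the gas phase.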